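In `[H]/N=[C:6](\[C:8](=C)C)[CH2:4][CH:7]=O`, C6 is the imine carbon: it holds the nitrogen by a double bond and carries two carbon groups. One of them is an isopropenyl group, attached through C8, and C8 bears a terminal methylene and a methyl group. The other is the methylene C4, which in turn bears the formyl carbon C7. The chain C8, C6, C4, C7 therefore has the isopropenyl carbon at one end and the formyl carbon at the other.

The step as drawn is `[H]/N=[C:6](\[C:8](=C)C)[CH2:4][CH:7]=O>>N=[C:6]=[CH2:4].C=[C:8](C)[CH:7]=O`. On the right, `[CH2:4]=[C:6]=N` keeps the nitrogen on C6 and has C4 as its methylene end, and `C=[C:8](C)[CH:7]=O` has the formyl group on C8, beside the methyl group and the terminal methylene. The double bond from C6 to nitrogen stands on both sides of the arrow, and so do the two groups on C8.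

Reading the two sides against each other gives the bonds that change. C8-C7 forms. C4-C7 breaks, and C6-C8 breaks. C4-C6 rises to a double bond. The formyl group passes from C4 to C8, and one molecule becomes two. At the transition state the reacting atoms C4, C6, C8 and C7 form a ring of four atoms. What remains open is how these changes are spaced along the path, and what the shift costs.

What follows is electronic energy at B3LYP-D3(BJ)/def2-SVP in the gas phase wherever nothing else is named, with each barrier counted from the minimum at the reactant end of the path. Bond orders are Wiberg bond orders in the IAO basis. Three lengths are worth watching: the gap between C8 and C7, and the two bonds that C7 and C8 hold in the reactant. At 3% of the stretch of the path in which the bonds change the electronic energy at B3LYP-D3(BJ)/def2-SVP in the gas phase is 26.8 kcal/mol above the minimum at the reactant end of the path, with C8-C7 at 2.29 Å (bond order 0.05), C4-C7 at 1.54 Å (0.95), C6-C8 at 1.60 Å (0.93).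

Where on this stretch does the summit stand? The transition state lies at 48% of the stretch of the path in which the bonds change, and judged by how far the bond changes have come, the transition state is central.

How high is that summit? The reaction faces a barrier of 81.8 kcal/mol in electronic energy above the minimum at the reactant end of the path at B3LYP-D3(BJ)/def2-SVP in the gas phase. Beside it stands a barrier of 84.8 kcal/mol in electronic energy above the minimum at the reactant end of the path at ωB97M-V/def2-TZVP//B3LYP-D3(BJ)/def2-SVP in the gas phase.

Do the bonds change together or one after the other? The path has a single stage. Within it, along the path C4-C7 lags behind C8-C7, and along the path C4-C7 lags behind C6-C8.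

And how do the bonds stand against each other at the summit itself? C8-C7 is further along than C4-C7 at the transition state, and C6-C8 is further along than C4-C7 at the transition state.

Where on the stretch does the bond between the old carbon partners of the formyl group pass its midpoint? C4-C7 reaches half of its change at 68% of the stretch of the path in which the bonds change.

Now the same three lengths once more, in the molecule that has passed the summit. At 96% of the stretch of the path in which the bonds change the electronic energy at B3LYP-D3(BJ)/def2-SVP in the gas phase is 40.8 kcal/mol above the minimum at the reactant end of the path, with C8-C7 at 1.52 Å (bond order 0.98), C4-C7 at 2.21 Å (0.15), C6-C8 at 2.66 Å (0.01). The point at 96% of that stretch is not the path's end: its energy stands 16.1 kcal/mol above the minimum at the product end of the path. The step has a reaction energy of 24.7 kcal/mol in electronic energy between the minima at the two ends of the path at B3LYP-D3(BJ)/def2-SVP in the gas phase.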